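Take the structures as drawn, and look at which groups sit on and next to the reacting atoms: `Cl[C:5]1=[CH:7][CH2:11][CH2:3][CH:12]=[CH:10]1.N#C/[CH:2]=[CH:8]/C#N>>Cl[c:5]1[cH:7][cH:11][cH:3][cH:12][cH:10]1.N#C[CH2:2][CH2:8]C#N`. The step drawn here, read from left to right, is a transfer of two hydrogens from a dihydroarene to an alkene, drawn as one step.

What do you have on the left? The dihydroarene `Cl[C:5]1=[CH:7][CH2:11][CH2:3][CH:12]=[CH:10]1` is a six-membered ring carrying one chlorine, on C5. Its two double bonds are C5-C7 and C12-C10, and C10-C5 joins them, so C7, C5, C10 and C12 make up a conjugated diene. Where are the hydrogens that move? They sit on C11 and C3, two neighbouring ring methylene carbons. H11 leaves C11 and H3 leaves C3. The chlorine stands on neither of these carbons: it is two ring bonds from C11 and three ring bonds from C3. The alkene `N#C/[CH:2]=[CH:8]/C#N` has its double bond between C2 and C8. Each of these carbons carries one hydrogen and one cyano group, and the two cyano groups are trans as drawn.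

What changes? Two bonds break, H11-C11 and C3-H3, and two bonds form, H11-C2 and H3-C8. C2-C8 drops to a single bond. In the ring, C11-C3, C11-C7, C3-C12 and C10-C5 gain double-bond character, while C5-C7 and C12-C10 give up double-bond character. The carbon-chlorine bond and the two cyano groups stay as drawn on both sides.

What is new on the right? The ring is now the benzene ring of `Clc1ccccc1`, and in `N#C[CH2:2][CH2:8]C#N` C2 and C8 each bear two hydrogens and a cyano group.

Gas phase, electronic energies, barriers from the separated molecules; the geometries come from B3LYP-D3(BJ)/def2-SVP. From B3LYP-D3(BJ)/def2-SVP to ωB97M-V/def2-TZVP this step's barrier goes from 19.6 kcal/mol to 30.5 kcal/mol: by +10.9 kcal/mol. The 32 steps of its class computed alike show +11.4 kcal/mol in the median for that change, eight of ten between +10.8 kcal/mol and +11.9 kcal/mol: this step lies inside that span. A next step of this class computed alike: its barrier at B3LYP-D3(BJ)/def2-SVP plus the class's median, give or take 0.6 kcal/mol, is what to expect at ωB97M-V/def2-TZVP: it held in eight of ten or more of these steps. On this step itself 19.6 kcal/mol with the median added gives 31.0 kcal/mol, 0.5 kcal/mol from the 30.5 kcal/mol at ωB97M-V/def2-TZVP: within that allowance; taken as it is, the barrier at B3LYP-D3(BJ)/def2-SVP misses that at ωB97M-V/def2-TZVP by 10.9 kcal/mol; this step is itself among the 32 steps counted.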